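The bonds to be made and broken are read from the labelled reaction `[CH2:1]=[N+:5]=[N-:4].COC[C:7](C)=[S:2]>>COC[C@:7]1(C)[N:4]=[N:5][CH2:1][S:2]1`. The step drawn here, read from left to right, is a 1,3-dipolar cycloaddition of a diazo compound to a thiocarbonyl group. On the left stand two molecules: diazomethane, `[CH2:1]=[N+:5]=[N-:4]`, a chain of C1, N5 and N4 with a formal positive charge on N5 and a formal negative charge on N4, and a thioketone, `COC[C:7](C)=[S:2]`, whose thiocarbonyl group joins C7 to S2. On the right stands one molecule, `COC[C@:7]1(C)[N:4]=[N:5][CH2:1][S:2]1`, a five-membered ring of one sulfur, two nitrogens and two carbons. Two bonds form: C1-S2 joins the methylene end of the diazo compound to sulfur, and N4-C7 joins its terminal nitrogen to the thiocarbonyl carbon. No pair of bonded atoms is parted on the product side. C1-N5 drops to a single bond, and S2-C7 drops to a single bond. The product as drawn has no formal charges. C1 bears two hydrogens. C7 bears a methyl and a methoxymethyl group, and in the product it is a stereocentre, drawn in one configuration. Both reaction energies are differences between the separate, relaxed molecules of the two sides, product side less reactant side; the level is B3LYP-D3(BJ)/def2-SVP in the gas phase, for geometries and harmonic frequencies too; in this class two molecules become one; free energies are for ideal gases at 298.15 K, each species at 1 atm. This step has an electronic reaction energy of -31.4 kcal/mol; in free energy it stands at -14.2 kcal/mol: a correction of +17.2 kcal/mol. By itself the entropy term is +14.1 kcal/mol: of two molecules' translation and rotation only one molecule's is left in the product; the rest of the correction, +3.1 kcal/mol, is zero-point energy and thermal enthalpy. Across all classes, over 22,021 computed steps in which two molecules become one (none larger than 28 non-hydrogen atoms), the median of the corrections is +18.1 kcal/mol and four in five fall between +16.1 kcal/mol and +19.7 kcal/mol; without a class to go by, the estimate is the electronic reaction energy plus 18.1 kcal/mol, give or take 2.0 kcal/mol. That count is mostly of cycloadditions, though, and a whole class of any kind can lie outside its margin, often at about 15 kcal/mol. Among 71 counted steps of this class the median correction is +17.6 kcal/mol; +16.5 kcal/mol to +18.5 kcal/mol holds four in five; this step's own correction lies inside that range. Knowing the class sharpens the estimate: add 17.6 kcal/mol to the electronic reaction energy of a further step to reach the one in free energy, margin 1.1 kcal/mol, that range's farthest reach from its median; both margins are on the correction between the two kinds of energy, neither on the level's own error. For this step the coarser estimate is -13.3 kcal/mol, the computed value -14.2 kcal/mol: 0.9 kcal/mol away, inside the coarser rule's margin of 2.0 kcal/mol. With the class known, -31.4 kcal/mol plus 17.6 kcal/mol comes to -13.8 kcal/mol, which leaves 0.4 kcal/mol to the computed -14.2 kcal/mol, inside the class's margin of 1.1 kcal/mol; here the class's rule comes nearer.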